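What stands on the reacting atoms? The diene `CC(=O)O/[CH:8]=[CH:4]/[CH:3]=[CH:2]/C` has four chain carbons in a row: C8, C4, C3 and C2. The end C8 bears the oxygen of the ester group, and the other end, C2, bears a methyl group. The alkyne `C[C:6]#[C:1]C#N` has its triple bond between C6 and C1. C6 bears a methyl group and C1 bears a cyano group. So each partner has two different ends.

Which bonds can form? Each end of the diene must bond to one alkyne carbon, and there are two ways to pair them. Path 1 joins C2 to C6 and C8 to C1, as drawn in `CC(=O)O/[CH:8]=[CH:4]/[CH:3]=[CH:2]/C.C[C:6]#[C:1]C#N>>CC(=O)O[C@H:8]1[CH:4]=[CH:3][C@@H:2](C)[C:6](C)=[C:1]1C#N`. Path 2 joins C2 to C1 and C8 to C6, as drawn in `CC(=O)O/[CH:8]=[CH:4]/[CH:3]=[CH:2]/C.C[C:6]#[C:1]C#N>>CC(=O)O[C@H:8]1[CH:4]=[CH:3][C@@H:2](C)[C:1](C#N)=[C:6]1C`. Path 1 makes the methyl-bearing carbons C2 and C6 ring neighbours and puts the ester-bearing C8 beside the cyano-bearing C1. Path 2 puts C2 beside the cyano-bearing C1 and C8 beside the methyl-bearing C6. On either path C3-C4 rises to a double bond, C2-C3 and C4-C8 drop to single bonds, and the triple bond C1-C6 becomes a double bond. In both transition states the reacting atoms form a ring of six atoms.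

What could one foresee from the structures alone? The forecaster reasoned that the oxygen on C8 would raise the occupied frontier orbital of the diene and place its largest terminal coefficient on C2. The forecaster reasoned that the cyano group on C1 would leave the largest empty-orbital coefficient on C6. The forecaster argued that joining C2 to C6 and C8 to C1 would match large coefficient to large coefficient, and that path 2 would cross the polarisation and give a smaller stabilising charge transfer. The forecaster expected that path 1 would have the lower barrier.

Energies are given in electronic energy at ωB97M-V/def2-TZVP//B3LYP-D3(BJ)/def2-SVP in the gas phase and a barrier is counted from the separated molecules, unless something else is named. For the two barriers, the blind forecast that path 1 would have the lower barrier does not hold: the barrier in electronic energy above the separated molecules at ωB97M-V/def2-TZVP//B3LYP-D3(BJ)/def2-SVP in the gas phase on path 2, 20.7 kcal/mol, and that on path 1, 20.2 kcal/mol, are about the same. Seen as a gap between the two saddle points, the barrier in electronic energy above the separated molecules at ωB97M-V/def2-TZVP//B3LYP-D3(BJ)/def2-SVP in the gas phase of path 1 and that of path 2 lie 0.5 kcal/mol apart, which counts as about the same. Path 1 and path 2 lie too close to name a winner.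

Next come the saddle points themselves. The bond orders are of Wiberg's kind, in the IAO basis and the charges are IAO charges, at B3LYP-D3(BJ)/def2-SVP. How far along is each path at this point? The transition state is early in both paths, and the two paths are about the same in the mean share of their change in bond order that the two forming bonds have made and the synchronicity, all at the transition state.

What differs between the two saddle points, then? Four carbons take part in the new bonds, and each of them carries a charge that can be compared. At the methyl-bearing end of the diene, the charge on C2 at the transition state of path 1, -0.11 e, is more negative than that at the transition state of path 2, -0.07 e. At the ester-bearing end, the charge on C8 at the transition state of path 1, 0.09 e, is more positive than that at the transition state of path 2, 0.06 e. On the alkyne, path 1 has a charge of 0.03 e on C6 at the transition state of path 1 and a charge of -0.14 e on C1. Path 2 has a charge of -0.12 e on C1 at the transition state of path 2 and a charge of 0.02 e on C6.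

What lies beyond the saddle points? Both products are rings of six carbons, with the same groups in a different arrangement. For these products, the reaction energy in electronic energy between the separate, relaxed molecules of the two sides at ωB97M-V/def2-TZVP//B3LYP-D3(BJ)/def2-SVP in the gas phase on path 2, -61.8 kcal/mol, and that on path 1, -61.2 kcal/mol, are about the same.

And the two barriers with the energies of the geometry step? The barrier in electronic energy above the separated molecules at B3LYP-D3(BJ)/def2-SVP in the gas phase on path 2, 14.2 kcal/mol, and that on path 1, 13.7 kcal/mol, are about the same.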